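`C[C:9](=[O:6])/[CH:7]=[CH:4]\[O:8][CH:5]=O>>C/[C:9]([O:6][CH:5]=O)=[CH:7]/[CH:4]=[O:8]` is the hydrogen member, and `C[C:9](=[O:6])/[CH:7]=[CH:4]\[O:8][C:5](=O)c1ccoc1>>C/[C:9]([O:6][C:5](=O)c1ccoc1)=[CH:7]/[CH:4]=[O:8]` is the 3-furyl member. As drawn, from left to right, either reaction is a 1,5-shift of an acyl group between the two oxygens of an enol ester of a 1,3-dicarbonyl compound.

The single change between the two structures is the group on C5: the hydrogen member carries a hydrogen atom there, and the 3-furyl member carries a 3-furyl group, a five-membered ring of four carbons and one oxygen, joined to C5 through a ring carbon. Each reactant has a methyl group on the carbonyl carbon C9, which is double-bonded to O6. C9 is joined to C7, and C7 is double-bonded to C4. O8 on C4 links the chain to C5, which also carries a doubly bonded oxygen. In both reactions the O6-C5 bond forms and the O8-C5 bond breaks. Within the chain, C9-C7 rises to a double bond and C7-C4 drops to a single bond. C4-O8 rises to a double bond and O6-C9 drops to a single bond. The changed group thus stands directly on C5, an atom that exchanges one bond to oxygen for another. Each product is an enol ester with the acyl group on O6, and C4 is now an aldehyde carbon.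

Both members' barriers are counted from the reactant at its lowest located minimum; electronic energy and the level B3LYP-D3(BJ)/def2-SVP hold for every barrier here; one set of geometries, from the gas phase, serves both media; no lower barrier is named where the two lie within 1.0 kcal/mol. For the hydrogen member the barrier in the gas phase is 14.5 kcal/mol, for the 3-furyl member it is 20.7 kcal/mol: the hydrogen member has the lower one, by 6.2 kcal/mol. In a conductor-like polarizable continuum model of acetonitrile the calculation gives 14.8 kcal/mol for the hydrogen member and 20.2 kcal/mol for the 3-furyl member; between the two lies a gap of 5.4 kcal/mol, the hydrogen member being the lower. The hydrogen member's barrier moves by +0.3 kcal/mol from the gas phase to the conductor-like model of acetonitrile, the 3-furyl member's by -0.5 kcal/mol: the gap (the 3-furyl member's barrier less the hydrogen member's) goes from +6.2 kcal/mol to +5.4 kcal/mol and so moves by 0.8 kcal/mol. For the 311 pairs counted in this class, which 235 reactions make up, the same change of medium moves a barrier by 0.5 kcal/mol in the median and a pair's gap by 0.3 kcal/mol, sizes without sign; eight of ten gaps move by 0.8 kcal/mol or less; of the 175 pairs whose gap is called in the gas phase, the order is kept in the conductor-like model of acetonitrile by 149, turned round by none and too close to call for 26; the count holds this pair too. As for a further pair of this class, the gap in the gas phase stands for the gap in the conductor-like model of acetonitrile, give or take 0.8 kcal/mol in eight cases of ten; the barriers themselves move somewhat further: 0.5 kcal/mol in the median against 0.3 kcal/mol, less than twice as far; what is counted is how the change of medium carries through a pair, not the error of the continuum model. Worked on this pair: a move of 0.8 kcal/mol, within the 0.8 kcal/mol that eight of ten keep; the hydrogen member has the lower barrier in the gas phase and in the conductor-like model of acetonitrile alike: the order holds.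

How often such an estimate holds was counted on some computed cases of the class; for further cases it may hold less often.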